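Here is today's step on the board, `C=[C:3]=[O:1].O=[C:2]=[CH:9]c1cccs1>>C=[C:3]1[O:1][C:2](=O)[C@H:9]1c1cccs1`: you have to make two bonds, C9-C3 and C2-O1. On the way from left to right, C9-C2 and C3-O1 each drop to a single bond. As drawn, from left to right, this step is a [2+2] cycloaddition of two ketenes to a 4-alkylidene beta-lactone (the diketene type). Partner A is `C=[C:3]=[O:1]`, which bears O1 and C3, and partner B is `O=[C:2]=[CH:9]c1cccs1`, which bears C2 and C9.

What sits on the reacting atoms? C9 carries one hydrogen and the thiophene ring, C3 carries the methylene end, and C2 keeps its carbonyl oxygen. The product as drawn holds a four-membered ring, with the methylene end outside that ring.

Now, what do you need to ask? Does an intermediate stand between the two sides? Which new bond moves first? How far has each one come at the saddle point, and what does the climb cost? Take the shape of the path to begin with: the path runs in one stage.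

Next, stand at the transition state and look at the two new bonds. The optimised structure has C9-C3 at 1.81 Å and C2-O1 at 2.29 Å at the transition state. In the product you find a C9-C3 distance of 1.52 Å at the product end of the path and a C2-O1 distance of 1.39 Å.

How far has each bond come in electronic terms? Here by bond order is meant the Wiberg bond order in the IAO basis, by charge the IAO charge, at B3LYP-D3(BJ)/def2-SVP. The bond order of C9-C3 at the transition state, 0.53, is larger than that of C2-O1, 0.17. C9-C3 has covered 55% of the way to its product bond order at the transition state, while C2-O1 has covered 17% of the way to its product bond order. What about the two bonds that end up single? The saddle point has a C9-C2 bond order of 1.23 and a C3-O1 bond order of 1.51. And the sequence? Along the path C9-C3 changes before C2-O1.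

What happens to the charge on the two atoms of C9-C3? Compare -0.35 e on C9 at the reactant end of the path with -0.24 e on C9 at the transition state. On the other atom, compare 0.43 e on C3 at the reactant end of the path with 0.31 e on C3 at the transition state.

Where between the two ends does the saddle point lie? The saddle point is early, and the two forming bonds have made 36% of their change in bond order on average at the transition state.

How high is the climb, then? For the energies, here the level is ωB97M-V/def2-TZVP//B3LYP-D3(BJ)/def2-SVP in the gas phase, energies are told in electronic energy and a barrier is measured from the complex of the two partners, save where something else is named. The calculation gives a barrier of 25.5 kcal/mol at ωB97M-V/def2-TZVP//B3LYP-D3(BJ)/def2-SVP in the gas phase, in electronic energy, above the complex of the two partners.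

What does it cost to bend each partner into shape, and what comes back between them? The 21.8 kcal/mol of electronic energy to distort partner A, the 11.8 kcal/mol of electronic energy to distort partner B and the electronic interaction energy of -13.2 kcal/mol between them add up to the barrier of 20.4 kcal/mol in electronic energy above the separated molecules at B3LYP-D3(BJ)/def2-SVP in the gas phase.

Where does the step end? The path closes with a reaction energy of -21.9 kcal/mol at ωB97M-V/def2-TZVP//B3LYP-D3(BJ)/def2-SVP in the gas phase, in electronic energy, between the minima at the two ends of the path.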